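Read as drawn, the reactant `C[C:9](C)([O:1]N)[C:6](=O)[OH:8]` is a carboxylic acid whose carbon next to the carboxyl group, C9, carries two methyl groups and an oxygen, O1, which in turn bears an amino group. The product is `C[C:9](C)([OH:8])[C:6](=O)[O:1]N`. This step is classed by the bonds that change in it: two carbon-oxygen bonds form and two carbon-oxygen bonds break; the other members are steps that start from one molecule, taken from two public data sets and computed anew, that share this pattern. The class takes in which changing bonds share an atom and leaves out all else in a structure; in size the members go up to 9 non-hydrogen atoms. C9 bears no hydrogen: its four neighbours are the two methyl carbons, O1 and the carboxyl carbon C6. C6 in turn bears the carbonyl oxygen and the hydroxyl oxygen O8, and the acid's hydrogen stands on O8. The reacting atoms lie in a chain, O1 to C9 to C6 to O8, with the two oxygens at its ends. C9-O1 breaks and C6-O8 breaks, while C9-O8 forms and C6-O1 forms, each oxygen passing from the carbon it is bonded to onto the other. At the saddle point C9, O8, C6 and O1 make up a ring of four atoms. New in the product are these two bonds: C9 now bears a hydroxyl group through O8, and C6, the carbonyl carbon, now bears O1 with its amino group, an ester-type link in place of the acid. Geometries from B3LYP-D3(BJ)/def2-SVP; on them electronic energies in the gas phase, barriers from the minimum at the reactant end of the path. +0.9 kcal/mol: by so much this step's barrier moves from B3LYP-D3(BJ)/def2-SVP, 69.6 kcal/mol, to ωB97M-V/def2-TZVP, 70.5 kcal/mol. Eight of ten of the 127 steps of its class computed alike show a move between +0.9 kcal/mol and +5.3 kcal/mol, with a median of +3.4 kcal/mol: this step lies at the lower edge of that span. What to allow for on a next step of this class computed alike: 2.5 kcal/mol around the barrier at B3LYP-D3(BJ)/def2-SVP with the class's median added, as in eight of ten or more of these steps. If nothing is added, this step's barrier at B3LYP-D3(BJ)/def2-SVP is 0.9 kcal/mol off the one at ωB97M-V/def2-TZVP; with the median added the sum reads 73.0 kcal/mol and misses by 2.5 kcal/mol: within the allowance; here the barrier at B3LYP-D3(BJ)/def2-SVP taken as it is lies nearer than the sum. This step belongs to the 127 steps counted.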